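The forecaster could see the structures, the bonds that change, the level and the medium. It could see no number from the calculation.

What is on the page? The reaction as drawn is `COC(=O)[C:2](S(C)(=O)=O)=[N+:5]=[N-:7].FC(F)[C:3]#[CH:9]>>COC(=O)[C@:2]1(S(C)(=O)=O)[N:5]=[N:7][C:3](C(F)F)=[CH:9]1`. The step drawn here, read from left to right, is a 1,3-dipolar cycloaddition of a diazo compound to an alkyne. Partner A is `COC(=O)[C:2](=[N+:5]=[N-:7])S(C)(=O)=O`, which bears C2, N5 and N7, and partner B is `[CH:9]#[C:3]C(F)F`, which bears C3 and C9. C2 carries an ester group and a methylsulfonyl group, and C3 carries a difluoromethyl group. C9 is the terminal alkyne carbon and bears a hydrogen. Two bonds form, C2-C9 and N7-C3. The product is a five-membered ring with two adjacent nitrogens.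

How high should the barrier be? The forecaster reasoned that the ester and methylsulfonyl groups would drain electron density from C2. It expected them to stabilise the starting dipole and to leave the diazo compound sluggish as a nucleophile. The difluoromethyl group on C3 should also withdraw density from the alkyne. Both partners would then be on the electron-poor side, and the orbital match would be only moderate. The forecaster concluded that the barrier should stand clearly above that of a plain diazo compound with a simple alkyne.

How should the two new bonds look at the saddle point? The forecaster reasoned that C2 would be the end of the dipole to bond first. It expected C2-C9 to be considerably more developed than N7-C3. The nitrogen end would meet the substituted carbon C3 and would have to pass the difluoromethyl group.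

What sort of transition state should that make? The forecaster pictured one bond developed and the other still long. It concluded that the saddle point would sit in the middle of the path, neither early nor late.

Now to the calculation. How many stages does the path have? The path runs in one stage.

What does the climb cost the two partners? Each must change shape on the way to the saddle point. The level is PBE0-D3(BJ)/def2-TZVP//B3LYP-D3(BJ)/def2-SVP in the gas phase and the energies are given in electronic energy, unless something else is named; a barrier is counted from the complex of the two partners. The electronic distortion energy of partner A at B3LYP-D3(BJ)/def2-SVP in the gas phase, 20.7 kcal/mol, is larger than that of partner B, 9.5 kcal/mol. The 20.7 kcal/mol of electronic energy to distort partner A, the 9.5 kcal/mol of electronic energy to distort partner B and the electronic interaction energy of -16.6 kcal/mol between them add up to the barrier of 13.6 kcal/mol in electronic energy above the separated molecules at B3LYP-D3(BJ)/def2-SVP in the gas phase. Counted from the complex, the climb comes to a 22.3 kcal/mol barrier in electronic energy above the complex of the two partners at B3LYP-D3(BJ)/def2-SVP in the gas phase. Keep basis-set superposition in mind: with a double-zeta basis, partners that sit close use each other's basis functions, so the complex and the saddle point both come out a few kcal/mol too low relative to the separated molecules.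

How high is the climb, then? The calculation settles on a 21.8 kcal/mol barrier in electronic energy above the complex of the two partners at PBE0-D3(BJ)/def2-TZVP//B3LYP-D3(BJ)/def2-SVP in the gas phase. The blind forecast of 18.5 kcal/mol for the barrier in electronic energy above the complex of the two partners at PBE0-D3(BJ)/def2-TZVP//B3LYP-D3(BJ)/def2-SVP in the gas phase was 3.3 kcal/mol too low.

What energy separates the two ends of the path? The calculation arrives at a reaction energy of -44.5 kcal/mol in electronic energy between the minima at the two ends of the path at PBE0-D3(BJ)/def2-TZVP//B3LYP-D3(BJ)/def2-SVP in the gas phase.

How long are the new bonds at the saddle point? The optimised structure has a C2-C9 distance of 2.19 Å at the transition state. The forecast of 2.25 Å for C2-C9 was 0.06 Å too long, which counts as a hit. For scale, the path finishes with a C2-C9 distance of 1.48 Å at the product end of the path.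

The other new bond comes next, with an N7-C3 distance of 2.26 Å at the transition state. The forecast of 2.55 Å for N7-C3 was 0.29 Å too long. The finished ring has an N7-C3 distance of 1.42 Å at the product end of the path.

Which pair of frontier orbitals lies closest? The gap from the HOMO of partner A to the LUMO of partner B at B3LYP-D3(BJ)/def2-SVP, 7.4 eV, is larger than the gap from the HOMO of partner B to the LUMO of partner A at B3LYP-D3(BJ)/def2-SVP, 5.7 eV.

Which way does charge pass between the partners? By bond order is meant the Wiberg bond order in the IAO basis, by charge the IAO charge, at B3LYP-D3(BJ)/def2-SVP. Partner A has given up 0.08 e of charge at the transition state, and partner B has taken up 0.08 e of charge at the transition state.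

How far have the bonds come at the saddle point? The optimised structure has a C2-C9 bond order of 0.33 at the transition state and an N7-C3 bond order of 0.27. Two other bonds stand at a C9-C3 bond order of 2.52 and an N5-N7 bond order of 2.32. In the drawing, C9-C3 goes from triple to double and C2-N5 from double to single, while N5-N7 is double on both sides. Measured along the whole change, C2-C9 stands at 31% of its change in bond order, and N7-C3 stands at 24% of its change in bond order. On average the two forming bonds stand at 28% of their change in bond order. The blind forecast that the transition state would be central does not hold: the saddle point is early.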